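Start with the groups you can see on and beside the reacting atoms: `[CH2:5]=[CH:7][CH:9]=[CH2:1].FC[CH:6]=[O:8]>>FC[C@@H:6]1[CH2:5][CH:7]=[CH:9][CH2:1][O:8]1`. On C6 of the aldehyde `[O:8]=[CH:6]CF` sits a fluoromethyl group, and C5 and C1, the two ends of the chain `[CH2:5]=[CH:7][CH:9]=[CH2:1]`, carry hydrogen alone. Two bonds form, C5-C6 and C1-O8, and the reacting atoms make a ring of six atoms in an exo transition state. In the product C7-C9 rises to a double bond, while C5-C7, C9-C1 and C6-O8 each drop to a single bond.

The second member changes one thing. Its chain, `O=[N+]([O-])/[CH:1]=[CH:9]/[CH:7]=[CH2:5]`, bears a nitro group on C1. That carbon takes part in a new bond, C1-O8, and the aldehyde is the same in both members.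

What would you expect from the drawings alone? The forecaster reasoned that the fluoromethyl group would pull density from the carbonyl and leave C6 open to attack by C5. It reasoned that a chain able to push density into C6 would be the good match. The forecaster expected the nitro group to draw density out of the chain, and out of C5 in particular. That should weaken the main interaction and raise the barrier. The forecaster argued that the weakly nucleophilic O8 could not make up for this by attacking C1. It judged that the nitro group might soften the penalty somewhat by spreading charge at C1. The forecaster concluded that the hydrogen member would have the lower barrier, and it guessed the size of the gap.

Unless the sentence names something else, read every energy as electronic energy at ωB97M-V/def2-TZVP on geometries from B3LYP-D3(BJ)/def2-SVP in the gas phase and every barrier as measured from the separated molecules. The blind forecast that the hydrogen member would have the lower barrier holds: the barrier in electronic energy above the separated molecules at ωB97M-V/def2-TZVP//B3LYP-D3(BJ)/def2-SVP in the gas phase for the nitro member, 26.8 kcal/mol, is higher than that for the hydrogen member, 24.0 kcal/mol. On the size of that difference, the blind forecast of 4.0 kcal/mol for the gap by which the hydrogen member would lie below the other, both barriers taken in electronic energy above the separated molecules at ωB97M-V/def2-TZVP//B3LYP-D3(BJ)/def2-SVP in the gas phase, came out 1.2 kcal/mol too large, which counts as a hit. In the calculation, the barrier in electronic energy above the separated molecules at ωB97M-V/def2-TZVP//B3LYP-D3(BJ)/def2-SVP in the gas phase of the nitro member lies 2.8 kcal/mol above that of the hydrogen member.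

Now look at each transition state, one new bond at a time. Bond orders are Wiberg bond orders in the IAO basis and charges are IAO charges, at B3LYP-D3(BJ)/def2-SVP. The nitro group stands on C1. The bond to ask about next is C1-O8. In the optimised structures, C1-O8 at the transition state of the nitro member, 2.01 Å, is shorter than that bond at the transition state of the hydrogen member, 2.06 Å. What about C5-C6, at the other end of the chain? The hydrogen member shows C5-C6 at 2.05 Å and C1-O8 at 2.06 Å at the transition state of the hydrogen member, and the nitro member shows C5-C6 at 2.02 Å and C1-O8 at 2.01 Å at the transition state of the nitro member. And along the path as a whole? The transition state is central in both members.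

Which charge do you read next? The atom with the new group is C1. Here the charge on C1 at the transition state of the hydrogen member, -0.13 e, is more negative than that at the transition state of the nitro member, 0.04 e. Across the remaining reacting atoms, the two members are about the same in the C5-C6 distance, the charge on C5, the charge on C6 and the charge on O8, all at the transition state.

Where does the step end? The reaction energy in electronic energy between the separate, relaxed molecules of the two sides at ωB97M-V/def2-TZVP//B3LYP-D3(BJ)/def2-SVP in the gas phase for the nitro member, -34.0 kcal/mol, is lower than that for the hydrogen member, -29.8 kcal/mol. And the barriers at the level of the geometries? The barrier in electronic energy above the separated molecules at B3LYP-D3(BJ)/def2-SVP in the gas phase for the nitro member, 21.2 kcal/mol, is higher than that for the hydrogen member, 18.1 kcal/mol.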